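`CN(C)C(=O)[C@H:4]1[CH2:6][N:9](C)[C:8]1=O`

The bonds to settle are C4-C8 and C6-N9, in this step: `CN(C)C(=O)[C@H:4]1[CH2:6][N:9](C)[C:8]1=O>>CN(C)C(=O)[CH:4]=[CH2:6].C[N:9]=[C:8]=O`. As drawn, from left to right, this step is a [2+2] cycloreversion of a beta-lactam to an alkene and an isocyanate.

Start with the reactant, `CN(C)C(=O)[C@H:4]1[CH2:6][N:9](C)[C:8]1=O`. Its core is a four-membered ring of C4, C6, N9 and C8, with C4 joined to C6, C6 to N9, N9 to C8, and C8 back to C4. C8 is the carbonyl carbon of the ring and carries its oxygen by a double bond. N9 is the ring nitrogen and carries one methyl group. C6 is a methylene carbon with two hydrogens. C4 carries one hydrogen and the dimethylamide group, attached through that group's own carbonyl carbon, and the drawing gives C4 a defined stereochemistry. The atoms of the dimethylamide group bear no labels, and none of their bonds appear among the changes.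

The two bonds that break share no atom: they are opposite edges of the ring. C4-C8 breaks, parting the ring carbonyl carbon from the carbon that bears the dimethylamide group. C6-N9 breaks, parting the methylene carbon from the ring nitrogen. No bond joins two atoms that were unbonded in the reactant. The two remaining ring edges stay in place and each gains a bond order: C4-C6 rises to a double bond, and N9-C8 rises to a double bond. Two open-chain molecules result. One is the alkene `[CH2:6]=[CH:4]C(=O)N(C)C`, with hydrogen and the dimethylamide group on C4 and a methylene end at C6. The other is the isocyanate `C[N:9]=[C:8]=O`, where C8 has double bonds to N9 and to oxygen, and N9 bears the methyl group.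

Both barriers count from the reactant at its lowest located minimum, at B3LYP-D3(BJ)/def2-SVP in the gas phase, with geometries and harmonic frequencies of that level; in this class one molecule passes through the saddle point. Vibrations keep half a quantum each even at absolute zero: the zero-point energy; its change on the way to the saddle point goes into the barrier. 56.5 kcal/mol in electronic energy, 53.1 kcal/mol with zero-point energy: a correction of -3.4 kcal/mol. 43 reactions of the class are counted: their median correction is -3.3 kcal/mol, and four of five run from -3.5 kcal/mol to -2.5 kcal/mol. For a further reaction of the class: its electronic barrier less 3.3 kcal/mol, margin 0.8 kcal/mol: enough in at least four of five counted reactions. Here: 53.2 kcal/mol with the median correction, 53.1 kcal/mol by the calculation: 0.1 kcal/mol apart, inside the margin.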